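`[CH:3]#[N+:2][CH2-:1].C[C:6](C(F)F)=[CH2:8]`

C6 of `C[C:6](C(F)F)=[CH2:8]` carries a methyl group and a difluoromethyl group, and C8 next to it is a bare methylene end. In `[CH:3]#[N+:2][CH2-:1]`, C1 is a methylene end with the formal negative charge, N2 holds the formal positive charge, and C3 at the other end bears one hydrogen. The whole step as drawn: `[CH:3]#[N+:2][CH2-:1].C[C:6](C(F)F)=[CH2:8]>>C[C@:6]1(C(F)F)[CH2:1][N:2]=[CH:3][CH2:8]1`. As drawn, from left to right, this step is a 1,3-dipolar cycloaddition of a nitrile ylide to an alkene. Two bonds form, C3-C8 and C1-C6, while C8-C6 drops to a single bond and N2-C3 drops from a triple to a double bond. The drawn product `C[C@@]1(C(F)F)CC=NC1` has a five-membered ring.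

The saddle point and the minima on both sides were optimised at B3LYP-D3(BJ)/def2-SVP, and every other level here is a single point on those geometries. So, for my notes, two open questions: how high is the barrier at each level, and how far apart are those numbers?

For the convention: what follows is electronic energy at B3LYP-D3(BJ)/def2-SVP in the gas phase, with each barrier counted from the separated molecules, wherever nothing else is named. On the geometry's own level, the calculation has a barrier of 3.6 kcal/mol at B3LYP-D3(BJ)/def2-SVP in the gas phase, in electronic energy, above the separated molecules. The first single point gives a barrier of 2.3 kcal/mol at B3LYP-D3(BJ)/6-31G(d)//B3LYP-D3(BJ)/def2-SVP in the gas phase, in electronic energy, above the separated molecules. Keeping that basis set and changing the method, the next one has a barrier of 3.3 kcal/mol at M06-2X/6-31G(d)//B3LYP-D3(BJ)/def2-SVP in the gas phase, in electronic energy, above the separated molecules. Back on the original basis set with a third method, the value is a barrier of 5.8 kcal/mol at ωB97X-D/def2-SVP//B3LYP-D3(BJ)/def2-SVP in the gas phase, in electronic energy, above the separated molecules. That same method on the last basis set comes out with a barrier of 8.2 kcal/mol at ωB97X-D/def2-TZVP//B3LYP-D3(BJ)/def2-SVP in the gas phase, in electronic energy, above the separated molecules.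

Now the reaction energies, levels in the same order. The geometry's own level has a reaction energy of -71.3 kcal/mol at B3LYP-D3(BJ)/def2-SVP in the gas phase, in electronic energy, between the separate, relaxed molecules of the two sides. The first single point gives a reaction energy of -74.9 kcal/mol at B3LYP-D3(BJ)/6-31G(d)//B3LYP-D3(BJ)/def2-SVP in the gas phase, in electronic energy, between the separate, relaxed molecules of the two sides. Next comes a reaction energy of -82.2 kcal/mol at M06-2X/6-31G(d)//B3LYP-D3(BJ)/def2-SVP in the gas phase, in electronic energy, between the separate, relaxed molecules of the two sides. The third single point has a reaction energy of -80.4 kcal/mol at ωB97X-D/def2-SVP//B3LYP-D3(BJ)/def2-SVP in the gas phase, in electronic energy, between the separate, relaxed molecules of the two sides. The last one gives a reaction energy of -75.2 kcal/mol at ωB97X-D/def2-TZVP//B3LYP-D3(BJ)/def2-SVP in the gas phase, in electronic energy, between the separate, relaxed molecules of the two sides.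

Back to the barrier: how far does each single point stand from the geometry's own level? For the first, from B3LYP-D3(BJ)/def2-SVP to B3LYP-D3(BJ)/6-31G(d)//B3LYP-D3(BJ)/def2-SVP the barrier, counted from the separated molecules, falls by 1.3 kcal/mol; both barriers are in electronic energy in the gas phase. Turning to the second, from B3LYP-D3(BJ)/def2-SVP to M06-2X/6-31G(d)//B3LYP-D3(BJ)/def2-SVP the barrier, counted from the separated molecules, moves by 0.3 kcal/mol: the two values count as about the same; both barriers are in electronic energy in the gas phase. For the third, from B3LYP-D3(BJ)/def2-SVP to ωB97X-D/def2-SVP//B3LYP-D3(BJ)/def2-SVP the barrier, counted from the separated molecules, rises by 2.2 kcal/mol; both barriers are in electronic energy in the gas phase. And for the last one, from B3LYP-D3(BJ)/def2-SVP to ωB97X-D/def2-TZVP//B3LYP-D3(BJ)/def2-SVP the barrier, counted from the separated molecules, rises by 4.6 kcal/mol; both barriers are in electronic energy in the gas phase.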